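The bonds that have to be made and broken stand in the labels of `C[c:6]1[n:7][n:1](-c2cccc(-c3ncco3)c2)[c:3](=O)[o:9]1>>C[C:6]#[N+:7][N-:1]c1cccc(-c2ncco2)c1.O=[C:3]=[O:9]`: C6-O9 and N1-C3 break, and no pair of atoms unlinked on the left is linked on the right. The step drawn here, read from left to right, is a loss of carbon dioxide from a 1,3,4-oxadiazol-2(3H)-one to a nitrile imine. The reactant `C[c:6]1[n:7][n:1](-c2cccc(-c3ncco3)c2)[c:3](=O)[o:9]1` holds a five-membered ring. Read round that ring, C6 is joined to N7, N7 to N1, N1 to C3, C3 to O9 and O9 to C6. Outside the ring, C6 carries a methyl group, C3 carries a carbonyl oxygen without a label, and N1 carries a benzene ring. N7 and O9 carry no group. The benzene ring bears an oxazole ring at its meta position, joined through the oxazole carbon that stands between the oxazole nitrogen and the oxazole oxygen. The methyl group therefore stands on the carbon that gives up O9, and the benzene ring stands on the nitrogen that gives up C3. Neither bond that breaks belongs to the benzene ring or the oxazole ring, and both rings appear unchanged on the right. No hydrogen atom moves. Cutting C6-O9 and N1-C3 divides the five ring atoms into two fragments. One fragment holds C3 and O9 with the carbonyl oxygen. It is carbon dioxide, `O=[C:3]=[O:9]`, in which C3-O9 rises to a double bond. The other fragment holds C6, N7 and N1 as an open chain in `C[C:6]#[N+:7][N-:1]c1cccc(-c2ncco2)c1`, in which C6-N7 rises to a triple bond. N7-N1 is drawn as a single bond on both sides of the arrow. In this product, N7 carries a formal positive charge and N1 a formal negative charge, and the species is neutral overall, as is the reactant. C6 now has two neighbours, the methyl carbon and N7. N1 also has two, N7 and a carbon of the benzene ring. How far have C6-O9 and N1-C3 come at the saddle point?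
At B3LYP-D3(BJ)/def2-SVP in the gas phase: electronic energies, counted from the minimum at the reactant end of the path; a bond's progress is the share made of its change in Wiberg bond order between the path's two ends. 53.5 kcal/mol is the barrier, +37.4 kcal/mol the reaction energy. At the saddle point C6-O9 measures 2.30 Å (bond order 0.15) and N1-C3 measures 1.76 Å (bond order 0.54). At the saddle point the two breaking bonds have come 70% of their way on the mean; its class, 44 steps computed alike, has a median of 70%, with eight of ten from 68% to 70%: this step lies at the upper edge of that span, within a point of its end. Of these steps the half with a reaction energy of +37.1 kcal/mol or under has its saddle points at a median of 70%, the other half at 70%: within a point of each other: in this class the two halves do not part; this step is of the more uphill half. From class to class: of the 116 classes computed alike, the third whose median reaction energies are the most downhill (-107.7 kcal/mol to -31.9 kcal/mol) has its classes' saddle points at a median of 27%, the middle third 40%, the third at the uphill end (-6.0 kcal/mol to +37.8 kcal/mol) 51%; this step's class, at +37.1 kcal/mol, is of the last third; for related steps textbooks know this direction, the more downhill the earlier the saddle point, as the Hammond postulate. Over the steps of this step's class the bond in C6-O9's place is the further along at the saddle point in 98 of every 100, the one in N1-C3's place in 0; in 2 the two are level or no call can be made; in this step C6-O9 is the further along. In this step's class the bonds have come within 2 points of the class's median in eight of ten or more of the steps: so much to allow for on a next step of the class.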